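We have two molecules on the board, a five-membered furan ring bearing a methoxy group and an aldehyde bearing a cyclopropyl ring: `CO[c:5]1o[cH:7][cH:4][cH:2]1.C1CC1[CH:3]=[O:6]>>CO[C@:5]12O[C@H:7]([CH:4]=[CH:2]1)[C@H:3](C1CC1)[O:6]2`. As drawn, two bonds form, C7-C3 and C5-O6, and an oxygen-bridged bicyclic orthoester results. For names, partner A is `CO[c:5]1[cH:2][cH:4][cH:7]o1`, which bears C2, C4, C5 and C7, and partner B is `[O:6]=[CH:3]C1CC1`, which bears C3 and O6. In the calculation, the reactant end of the path is one complex in which the two partners lie side by side.

Atom by atom, the IAO charge, at B3LYP-D3(BJ)/def2-SVP, in e at the reactant end of the path, then at the transition state, then at the product end: C7 -0.03, 0.02, 0.07; C4 -0.19, -0.13, -0.16; C2 -0.27, -0.19, -0.16; C5 0.38, 0.49, 0.55; C3 0.27, 0.15, 0.09; O6 -0.40, -0.55, -0.43.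

O6 is the carbonyl oxygen of the aldehyde, and in the product it is a ring oxygen between C3 and C5; of the three places it is at the transition state that O6 is most negative: by 0.15 e against the reactant end of the path, by 0.12 e against the product end. C5 is the furan carbon that carries the methoxy group and sits beside the ring oxygen, and the largest shift toward positive charge among the labelled atoms on the way to the transition state is C5's: 0.11 e. Counting the whole methoxyfuran with all its atoms, partner A as a whole bears a net charge of +0.35 e at the transition state: it has given up that much negative charge to the other partner.

Bond by bond, the Wiberg order (IAO basis, at B3LYP-D3(BJ)/def2-SVP) at the reactant end of the path, the transition state, the product end: C7-C3 0.01, 0.62, 0.93; C5-O6 0.01, 0.26, 0.86; C4-C2 1.25, 1.63, 1.90; C7-C4 1.64, 1.18, 1.00; C2-C5 1.53, 1.18, 0.96; C3-O6 1.87, 1.33, 0.95.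

C7 is the unsubstituted furan carbon next to the ring oxygen, and C3 is the aldehyde carbon that holds the cyclopropyl ring. The reacting atoms make a ring of six in an endo transition state, and among the bonds that form or break the one furthest along at the transition state is C7-C3, which forms, at 66% of its change in bond order; the one least far along is C5-O6, which forms, at 30%.

Added up over the changing bonds that end at one atom, the Wiberg orders at the reactant end of the path, at the transition state and at the product end come to: O6 (C5-O6 and C3-O6): 1.88, 1.59, 1.81, lowest at the transition state; C5 (C5-O6 and C2-C5): 1.54, 1.44, 1.82, lowest at the transition state.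

Where a labelled atom with two or more changing bonds is more negative at the transition state than at either end of the path, the sum of these bonds' orders is lowest at the transition state, by 0.10 or more against both ends, in 95 of every 100 such atoms in the steps computed for this set as this one was, neither lowest nor highest by that much in 5, and highest in 0; O6 belongs to the 95 with the lowest sum at the transition state.

For the addition of the aldehyde group to the furan ring, we find in the calculation an 18.2 kcal/mol barrier in electronic energy above the separated molecules at ωB97M-V/def2-TZVP//B3LYP-D3(BJ)/def2-SVP in the gas phase.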